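The question is how high the barrier of the step `Cc1cnc[c:5]([N:7]=[N+:6]=[N-:9])[n:8]1>>Cc1cnc[c:5]2[n:7][n:6][n:9][n:8]12` lies, how long N8-N9 is at its transition state and what that transition state looks like.

The forecaster reasoned from the structures that the lone pair on N8 would attack N9 at the end of the azide chain. The step drawn here, read from left to right, is an azide-tetrazole ring closure. N8 is a ring nitrogen bonded to C5, and C5 carries the chain through N7, with N6 in the middle and N9 at the end. The six-membered ring holds another nitrogen, and a methyl group stands on the other carbon bonded to N8. As drawn, N8-N9 forms and no bond breaks. The product has a five-membered ring fused to the six-membered ring.

The forecaster expected the other ring nitrogen to make the lone pair on N8 less available and the attack somewhat slower. It reasoned that the same ring would make N9 a slightly better partner for that attack. The forecaster argued that the methyl group would enrich N8 a little and would also get in the way of the swinging chain, and it judged that these effects would roughly cancel. The forecaster assumed that the azide would point away from N8 in the lowest reactant conformer, and it expected the rotation to the reactive geometry to add to the barrier. The forecaster pictured N8-N9 at the saddle point as lying between the nonbonded separation and the final single bond, and it concluded that the transition state would be central.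

Now the energies: the level is ωB97M-V/def2-TZVP//B3LYP-D3(BJ)/def2-SVP in the gas phase, the energies are given in electronic energy and a barrier is counted from the reactant at its lowest located minimum, unless something else is named. The calculation locates a saddle point with a single imaginary frequency of 283i cm-1. The climb to it comes out as a 20.3 kcal/mol barrier at ωB97M-V/def2-TZVP//B3LYP-D3(BJ)/def2-SVP in the gas phase, in electronic energy, above the reactant at its lowest located minimum. The blind forecast of 23.0 kcal/mol for the barrier in electronic energy above the reactant at its lowest located minimum at ωB97M-V/def2-TZVP//B3LYP-D3(BJ)/def2-SVP in the gas phase turned out 2.7 kcal/mol too high. For the whole step, the computed balance is a reaction energy of -4.6 kcal/mol at ωB97M-V/def2-TZVP//B3LYP-D3(BJ)/def2-SVP in the gas phase, in electronic energy, between the reactant and the product, each at its lowest located minimum.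

The geometry comes next, with an N8-N9 distance of 1.35 Å at the product end of the path. The optimised structure of the saddle point has an N8-N9 distance of 1.97 Å at the transition state. The forecast of 1.95 Å for N8-N9 turned out 0.02 Å too short, which counts as a hit.

For the electrons, bond orders are Wiberg bond orders in the IAO basis and charges are IAO charges, at B3LYP-D3(BJ)/def2-SVP. N8 carries -0.31 e on N8 at the reactant end of the path and -0.17 e on N8 at the transition state. N9 carries -0.12 e on N9 at the reactant end of the path and -0.07 e on N9 at the transition state. Along the path the bonds change in one stage.

Where on the path does the saddle point stand? The computed structure has an N8-N9 bond order of 0.46 at the transition state, with a C5-N7 bond order of 1.20 and an N6-N9 bond order of 2.08. N8-N9 stands at 37% of its change in bond order. The blind forecast that the transition state would be central does not hold: the saddle point is early.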